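I start with what is drawn. The reactant is `C#C/C(C)=C\C(O)O`, and with labels it is `C#[C:4]/[C:8](C)=[CH:2]\[CH:5](O)[OH:1]`. C5 carries two hydroxyl groups and one hydrogen. One of these hydroxyl groups is O1 with H1. C5 is joined to C2, an alkene carbon. C2 is doubly bonded to C8. C8 bears a methyl group and the ethynyl group, whose inner carbon is C4. I trace the ring of reacting atoms: H1, O1, C5, C2, C8, C4. Six atoms.

Now the products: `[O:1]=[CH:5]O`, `[CH:2]#[C:8]C` and `C#[CH:4]`. Three fragments from one chain. I list the changes. C4-H1 forms. O1-H1 breaks. C5-C2 breaks. C8-C4 breaks. C5-O1 rises to a double bond. The C8-C2 link is drawn double on one side of the arrow and triple on the other.

What would one expect from the structures alone? The forecaster reasoned that the barrier must pay for the loss of two carbon-carbon bonds and an oxygen-hydrogen bond in one pass. It thought the alkyne carbon a poor place for the hydrogen to land. The forecaster judged that the second hydroxyl group on C5 and the methyl group on C8 should take something off the cost. On the sequence, the forecaster pictured the hydrogen as the lightest mover, so that its transfer would run ahead of the heavy atoms. The break at C5-C2 was expected to come after that, with C8-C4 expected to let go at the end. The forecaster concluded that the transition state would be central, with the carbon-carbon cleavages expected to finish beyond it. The forecaster inferred from this staggering that the path would run in two stages through one saddle.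

Now I walk the path. Conventions go down once. For the energies, the level is B3LYP-D3(BJ)/def2-SVP in the gas phase and the energies are given in electronic energy, unless something else is named; a barrier is counted from the minimum at the reactant end of the path. For the bonds, the bond orders are of Wiberg's kind, in the IAO basis.

I begin at the reactant end and look at where H1 stands between O1 and C4: at 2% of the stretch of the path in which the bonds change the electronic energy at B3LYP-D3(BJ)/def2-SVP in the gas phase is 19.6 kcal/mol above the minimum at the reactant end of the path, with C4-H1 at 1.80 Å (bond order 0.07), O1-H1 at 0.98 Å (0.79), C5-C2 at 1.64 Å (0.94), C8-C4 at 1.48 Å (1.07).

Next question: how do the two bonds to H1 behave relative to each other? In the calculation, along the path O1-H1 and C4-H1 change together. I want their places on the path. For the bond to oxygen, O1-H1 reaches half of its change at 34% of the stretch of the path in which the bonds change. For the bond to carbon, C4-H1 reaches half of its change at 35% of that stretch.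

On the sequence of hydrogen transfer and carbon-carbon cleavage: the blind forecast that C4-H1 would change before C5-C2 along the path stays open: the calculation does not settle it.

Where is the top? The computed path says that the transition state lies at 52% of the stretch of the path in which the bonds change. The blind forecast that the transition state would be central does not hold: judged by how far the bond changes have come, the transition state is late.

How high is it? The optimised saddle point gives a barrier in electronic energy above the minimum at the reactant end of the path at B3LYP-D3(BJ)/def2-SVP in the gas phase that comes to 85.1 kcal/mol. Single points on the same geometries yield a barrier in electronic energy above the minimum at the reactant end of the path at ωB97M-V/def2-TZVP//B3LYP-D3(BJ)/def2-SVP in the gas phase that comes to 93.6 kcal/mol. As for the height, the blind forecast of 46.0 kcal/mol for the barrier in electronic energy above the minimum at the reactant end of the path at B3LYP-D3(BJ)/def2-SVP in the gas phase came out 39.1 kcal/mol too low.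

What about the shape of the whole path? The blind forecast that the path would run in two stages does not hold: the path has a single stage.

I finish at the product end. What I look at there is the two carbon-carbon gaps and the hold of C4 on H1: at 98% of the stretch of the path in which the bonds change the electronic energy at B3LYP-D3(BJ)/def2-SVP in the gas phase is 61.8 kcal/mol above the minimum at the reactant end of the path, with C4-H1 at 1.08 Å (bond order 0.87), O1-H1 at 1.69 Å (0.07), C5-C2 at 2.48 Å (0.06), C8-C4 at 2.46 Å (0.06).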